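In `N#[C:8][CH2:2]/[C:3](N)=[N:5]/O>>N#[C:8][N:5](O)[C:3](N)=[CH2:2]`, the bond to be made is N5-C8 and the bond to be broken is C2-C8. In this step a carbon-nitrogen bond forms, a carbon-carbon bond breaks, a carbon-carbon single bond becomes a double bond and a carbon-nitrogen double bond becomes a single bond; the steps of its class, steps that start from one molecule, taken from a public data set and computed anew, all share this pattern of bonds between the same elements. The class takes in which changing bonds share an atom and leaves out all else in a structure; in size the members go up to 10 non-hydrogen atoms. The reactant is one open-chain molecule with the backbone C8, C2, C3, N5. C8 is the carbon of a cyano group, and its single bond goes to C2, a methylene carbon that bears two hydrogens and links the cyano group to C3. C3 bears an amino group and holds the double bond to N5, and N5 bears a hydroxyl group. C8 and N5 are the two ends of this backbone, three bonds apart as drawn, and the new bond joins them. The cyano group passes from C2 to N5 in this step, C2-C3 rises to a double bond and C3-N5 drops to a single bond. At the saddle point C2, C3, N5 and C8 form a ring of four atoms. The product is an open-chain molecule with a methylene end: C2 bears only C3 and its two hydrogens, C3 bears the amino group and N5, and N5 bears the hydroxyl group and the cyano group. One level throughout, B3LYP-D3(BJ)/def2-SVP, gas phase, geometries and harmonic frequencies included; in this class one molecule passes through the saddle point; each barrier is taken from the minimum at the reactant end of the path. The zero-point energy is the vibrational energy left at absolute zero; the saddle point's share less the starting point's is added to the electronic barrier. This step's barrier is 64.2 kcal/mol in electronic energy and 62.2 kcal/mol with zero-point energy: a correction of -2.0 kcal/mol. Four in five of 281 counted steps of the class show a correction from -3.2 kcal/mol to -1.4 kcal/mol, median -2.1 kcal/mol; this step's correction lies inside that range. An estimate for a further step of the class: its electronic barrier with 2.1 kcal/mol taken off, give or take 1.1 kcal/mol; at least four counted steps in five bear that out. For this step the median correction gives 62.1 kcal/mol, the computed barrier 62.2 kcal/mol: a gap of 0.1 kcal/mol, inside the margin.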